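The ring of atoms in which the bonds change holds five atoms at the saddle point of this reaction: `O=S(=O)(c1ccccc1)[CH:6]=[N+:3]=[N-:9].C/[CH:5]=[CH:4]\C=O>>C[C@H:5]1[C@H:6](S(=O)(=O)c2ccccc2)[N:3]=[N:9][C@H:4]1C=O`. Read around that ring, the atoms are C6, N3, N9, C4 and C5, and the transition state has the aldehyde's carbonyl group s-cis to the reacting double bond C5-C4. Three of these atoms belong to the diazo compound. C6 carries one hydrogen and the phenylsulfonyl group and is drawn with a double bond to N3; N3 bears a formal positive charge, and the terminal atom N9 bears a formal negative charge. The other two atoms belong to the unsaturated aldehyde. C5 carries the methyl group and one hydrogen, C4 carries the formyl group and one hydrogen, and both substituents are drawn on the same side of the double bond C5-C4.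

The product as drawn shows which ends meet: C6 joins C5, and N9 joins C4. The product `C[C@@H:5]1[C@H:4](C=O)[N:9]=[N:3][C@H:6]1S(=O)(=O)c1ccccc1` is a ring of five atoms in which N3 and N9 are joined by a double bond and neither nitrogen bears a formal charge. Of the five ring bonds, C6-N3, N9-N3 and C5-C4 already exist in the reactants, and C6-C5 and N9-C4 are new. C5 now lies between C6 and C4, and each of these two carbons is bonded to one nitrogen. The sulfur stays on C6, the methyl group on C5 and the formyl group on C4, all three outside the ring. The phenyl ring, the two sulfur-oxygen double bonds and the aldehyde carbonyl are drawn alike on both sides. C4, C5 and C6 are stereocentres in the product. How high is the barrier to this ring closure?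

Each number in a solvent rests on single points at the gas-phase geometries, in electronic energy at B3LYP-D3(BJ)/def2-SVP, and is set against the gas phase; the barrier is counted from the complex of the two partners; up to 0.5 kcal/mol counts as about the same. For this step the calculation gives a barrier of 15.9 kcal/mol in the gas phase. Acetonitrile lowers the barrier by 2.2 kcal/mol in the conductor-like model and lowers it by 2.6 kcal/mol in SMD. Toluene lowers the barrier by 1.1 kcal/mol in the conductor-like model and lowers it by 1.3 kcal/mol in SMD. Acetonitrile leaves the barrier 1.1 kcal/mol below where toluene leaves it, both in the conductor-like model. Charges are IAO charges. The labelled atoms are C6, N3 and N9 of the diazo unit and C5 and C4 of the aldehyde's carbon-carbon double bond; at them C6-C5 and N9-C4 form, and C6-N3 and C5-C4 each drop to a single bond. Signs aside, the labelled atoms bear 0.28 e less charge at the transition state than at the reactant end of the path. Of every 100 steps computed alike whose labelled atoms bear over 0.10 e less charge, signs aside, at the transition state, acetonitrile in the conductor-like model lowers the barrier in 30, leaves it about the same in 35 and raises it in 35: this step is one of the 30 with the lower barrier; in SMD acetonitrile lowers this step's barrier.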